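`C[O:4][C:3][CH2:5]c1ccccc1Cl`

The bond to be made is H5-C3 and the bond to be broken is H5-C5, in the reaction as drawn: `C[O:4][C:3][CH2:5]c1ccccc1Cl>>C[O:4]/[CH:3]=[CH:5]\c1ccccc1Cl`. As drawn, from left to right, this step is a 1,2-shift of hydrogen in a singlet carbene. The reactant is a carbene whose divalent carbon, C3, carries two substituents and no hydrogen. One substituent is a methoxy group, attached through O4. The other is C5, a methylene carbon that holds H5, a second hydrogen and an aromatic ring. That ring is a benzene ring with a chlorine on the ring carbon ortho to the one bonded to C5. The product is an enol ether: an alkene with the methoxy group on one alkene carbon and the chlorinated ring on the other. H5 passes from C5 to C3, so C3 carries O4, the former H5 and C5 on the product side, and C5 carries the remaining hydrogen, C3 and the ring. C5-C3 rises to a double bond. The drawing fixes the arrangement across this double bond: O4 and the ring stand cis, and H5 stands cis to the remaining hydrogen on C5. Only the level of the energy changes: the geometries are those of B3LYP-D3(BJ)/def2-SVP; a reaction energy is the difference between the reactant and the product, each at its lowest located minimum; electronic energies in the gas phase are used throughout. This step's reaction energy reads -53.9 kcal/mol at B3LYP-D3(BJ)/def2-SVP and -48.8 kcal/mol at ωB97M-V/def2-TZVP; that is a shift of +5.1 kcal/mol. Among the 117 steps counted for this class, the median shift is +3.7 kcal/mol, with eight of ten between +2.6 kcal/mol and +5.4 kcal/mol; among those counted, this step lies inside that span. For a further step of this class, its reaction energy at B3LYP-D3(BJ)/def2-SVP plus 3.7 kcal/mol stands for the one at ωB97M-V/def2-TZVP, give or take 1.7 kcal/mol, as far as that span reaches from the median; what the margin covers is the shift's spread among the counted steps, not the error of either level. This step by the rule: -53.9 kcal/mol plus 3.7 kcal/mol comes to -50.2 kcal/mol; the calculation at ωB97M-V/def2-TZVP has -48.8 kcal/mol; 1.4 kcal/mol apart, inside the margin.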